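`CC(=O)[CH:5]=[N+:7]=[N-:9].CS(=O)(=O)[C:8]#[N:3]`

Let us put the ring of five atoms on the board: C5, N7 and N9 from one molecule, C8 and N3 from the other, as in `CC(=O)[CH:5]=[N+:7]=[N-:9].CS(=O)(=O)[C:8]#[N:3]>>CC(=O)[C@H:5]1[N:7]=[N:9][N:3]=[C:8]1S(C)(=O)=O`. We read the two partners apart. In `CC(=O)[CH:5]=[N+:7]=[N-:9]` the chain C5, N7, N9 carries an acetyl group on C5. In `CS(=O)(=O)[C:8]#[N:3]` C8 is triply bonded to N3 and singly bonded to a sulfonyl sulfur. Two bonds form: C5-C8 forms at one end of the chain, and N9-N3 forms at the other. C5-N7 drops to a single bond in the same step, and the drawn ring has a double bond between C8 and N3.

Now we swap one group. The methyl on the sulfur gives way to a 4-chlorophenyl ring, as in `[N:3]#[C:8]S(=O)(=O)c1ccc(Cl)cc1`. That sulfur is bonded to C8, an atom that gains a bond. The swapped group sits on the sulfur, one atom away from C8, and outside the ring of five. What does this swap do to the height of the barrier? And what does it do to the two new bonds?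

We need a convention for the energies: unless something else is named, an energy here is an electronic energy at ωB97M-V/def2-TZVP on geometries from B3LYP-D3(BJ)/def2-SVP in the gas phase, and a barrier is counted from the separated molecules. On the height of the barrier, the calculation tells us that going from the methyl member to the 4-chlorophenyl member raises the barrier in electronic energy above the separated molecules at ωB97M-V/def2-TZVP//B3LYP-D3(BJ)/def2-SVP in the gas phase by 1.3 kcal/mol, from 12.0 kcal/mol to 13.3 kcal/mol.

Now we look at each transition state in turn. The bond orders are of Wiberg's kind, in the IAO basis, at B3LYP-D3(BJ)/def2-SVP. The new bond at the carbon bearing the sulfur is C5-C8, and across the ring stands N9-N3. How do these two compare in each member? In the calculation, C5-C8 is further along than N9-N3 at the transition state of the methyl member. We ask the same of the other member, and we find that at the transition state of the 4-chlorophenyl member, C5-C8 is further along than N9-N3.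

Where do the two saddle points stand on the path? The transition state is early in both members. What about the distances, the progress of the bonds and how evenly they change? Here the two members are about the same in the C5-C8 distance, the N9-N3 distance, the mean share of their change in bond order that the two forming bonds have made and the synchronicity, all at the transition state.

Where does the step end? Each member closes its ring, and the reaction energy in electronic energy between the separate, relaxed molecules of the two sides at ωB97M-V/def2-TZVP//B3LYP-D3(BJ)/def2-SVP in the gas phase for the methyl member, -13.8 kcal/mol, and that for the 4-chlorophenyl member, -13.0 kcal/mol, are about the same.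

A second pair of barriers goes on the board: the barrier in electronic energy above the separated molecules at B3LYP-D3(BJ)/def2-SVP in the gas phase for the 4-chlorophenyl member, 5.7 kcal/mol, is higher than that for the methyl member, 4.2 kcal/mol.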